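On seeing the structures, the forecaster thought of a four-centre fragmentation. The reactant is `[H]/N=[CH:8]\[CH2:3]/[C:2](=N/[H])[O:9]C`, and the drawn reaction is `[H]/N=[CH:8]\[CH2:3]/[C:2](=N/[H])[O:9]C>>N=[C:2]=[CH2:3].[H]/N=[CH:8]\[O:9]C`. What can be read off without any number? The methoxy oxygen O9 sits on C2, C2 is joined to the methylene carbon C3, and C3 is joined to the imine carbon C8. In the products O9 sits on C8, and C2 and C3 leave as one fragment with the nitrogen of C2. So C8-O9 forms, C3-C8 breaks and C2-O9 breaks. The reacting atoms C8, C3, C2 and O9 close a ring of four atoms at the transition state.

The forecaster reasoned that a shift through such a small ring should be costly, since orbital overlap there would be poor. It reasoned that polar character would soften the cost. The oxygen was expected to push its lone pairs toward C8, and the nitrogen atoms were expected to help carry the charge. The forecaster concluded that the barrier should be high but below that of a purely hydrocarbon counterpart. It expected the transition state to sit midway between reactant and products. The breaking carbon-carbon bond should then be stretched but still held, and the forming carbon-oxygen bond was expected to be still long.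

What has to be known to begin with? The geometry of the saddle point, bond by bond. For the new bond to oxygen, the optimised structure has a C8-O9 distance of 1.62 Å at the transition state, and the same bond ends with a C8-O9 distance of 1.37 Å at the product end of the path. On that length, the blind forecast of 1.95 Å for C8-O9 at the transition state was 0.33 Å too long.

Then the carbon-carbon bond that is given up. It starts from a C3-C8 distance of 1.51 Å at the reactant end of the path, and the saddle point shows a C3-C8 distance of 1.72 Å at the transition state. The forecast of 2.05 Å for C3-C8 was 0.33 Å too long.

The third bond of the ring received no guess of its length, yet it belongs to the geometry. The calculation finds a C2-O9 distance of 1.36 Å at the reactant end of the path and a C2-O9 distance of 2.05 Å at the transition state.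

Lengths alone do not say how far a bond has changed, and a second measure is needed. A word on its meaning: by bond order is meant the Wiberg bond order in the IAO basis, by charge the IAO charge, at B3LYP-D3(BJ)/def2-SVP. On this measure C8-O9 stands at 60% of its change in bond order at the transition state, and C3-C8 stands at 31% of its change in bond order. For the old bond to oxygen, C2-O9 stands at 75% of its change in bond order. How do the two breaking bonds compare? The bond order of C2-O9 at the transition state, 0.26, is smaller than that of C3-C8, 0.69. The link between the two carbons of the departing fragment has a bond order of 1.21 for C3-C2 at the transition state. What of the sequence? Along the path C2-O9 changes before C3-C8, and along the path C8-O9 changes before C3-C8. How evenly do the bonds move? The computed measure is a synchronicity of 0.78 at the transition state, and the path has a single stage.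

Do the charges shift on the way to the saddle point? O9 carries -0.34 e on O9 at the reactant end of the path and -0.45 e on O9 at the transition state. C8 carries 0.06 e on C8 at the reactant end of the path and 0.18 e on C8 at the transition state.

Where, then, does the saddle point lie between the two ends? Over the ring, the three forming and breaking bonds have made 55% of their change in bond order on average. As to its place on the path, the blind forecast that the transition state would be central holds: the saddle point is central.

Only the energies remain, and they need a convention: the level is ωB97M-V/def2-TZVP//B3LYP-D3(BJ)/def2-SVP in the gas phase and the energies are given in electronic energy, unless something else is named; a barrier is counted from the minimum at the reactant end of the path. The two ends of the path are separated by a 27.8 kcal/mol reaction energy in electronic energy between the minima at the two ends of the path at ωB97M-V/def2-TZVP//B3LYP-D3(BJ)/def2-SVP in the gas phase. How high is the climb, and does the answer depend on the functional? One of the other functionals yields an 81.1 kcal/mol barrier in electronic energy above the minimum at the reactant end of the path at B3LYP-D3(BJ)/def2-SVP in the gas phase. A second one yields an 85.9 kcal/mol barrier in electronic energy above the minimum at the reactant end of the path at M06-2X/def2-TZVP//B3LYP-D3(BJ)/def2-SVP in the gas phase. The value to be judged is an 85.1 kcal/mol barrier in electronic energy above the minimum at the reactant end of the path at ωB97M-V/def2-TZVP//B3LYP-D3(BJ)/def2-SVP in the gas phase. For this height, the blind forecast of 48.0 kcal/mol for the barrier in electronic energy above the minimum at the reactant end of the path at ωB97M-V/def2-TZVP//B3LYP-D3(BJ)/def2-SVP in the gas phase was 37.1 kcal/mol too low.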